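I look at what is drawn: `Cl[c:2]1o[cH:4][cH:8][cH:5]1.CC(=O)OC[CH:1]=[O:7]>>CC(=O)OC[C@H:1]1[C@:2]2(Cl)O[C@@H:4]([CH:8]=[CH:5]2)[O:7]1`. Chlorine sits on C2, one of the two ring carbons next to the ring oxygen. The other carbon beside that oxygen is C4, and it carries a hydrogen. C5 and C8 complete the ring, each with a hydrogen. On the other partner, C1 is the aldehyde carbon, with a hydrogen and the acetoxymethyl group on it. O7 is double-bonded to C1. The methylene of that group joins C1 to the ester oxygen.

Now I count the changes. C2-C1 forms. C4-O7 forms. Two new bonds join the partners, and C1-O7 drops to a single bond. C5-C8 rises to a double bond, while C2-C5 and C8-C4 each drop to a single bond. C2 keeps its chlorine.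

As drawn, from left to right, this step is a hetero-Diels-Alder reaction of a diene with a heterodienophile.

The reacting atoms form a ring of six atoms at the transition state, and its shape is endo, with acetoxymethyl as the reference group.

I have three questions. How high is this saddle point? How does that height change with the kind of energy I quote? Where does the step end, measured from its start?

The setting, unless another is named: electronic energy, ωB97M-V/def2-TZVP//B3LYP-D3(BJ)/def2-SVP, the gas phase, with a barrier measured from the separated molecules.

I begin with the bare electronic energy. The calculation gives a barrier that comes to 21.0 kcal/mol in electronic energy above the separated molecules at ωB97M-V/def2-TZVP//B3LYP-D3(BJ)/def2-SVP in the gas phase.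

The next term is the vibrational energy that a molecule keeps even in its lowest vibrational state. With that term in, I write down a barrier that comes to 22.8 kcal/mol in electronic energy with zero-point energy above the separated molecules at ωB97M-V/def2-TZVP//B3LYP-D3(BJ)/def2-SVP in the gas phase.

Enthalpy is my next stop. For this saddle point I note a barrier that comes to 21.9 kcal/mol in enthalpy above the separated molecules at ωB97M-V/def2-TZVP//B3LYP-D3(BJ)/def2-SVP in the gas phase.

Now free energy. I take the harmonic form and record a barrier that comes to 36.8 kcal/mol in free energy (harmonic, 1 atm) above the separated molecules at ωB97M-V/def2-TZVP//B3LYP-D3(BJ)/def2-SVP in the gas phase.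

Then the low modes get their own treatment. That brings me to a barrier that comes to 37.2 kcal/mol in free energy (low modes after Grimme, 1 atm) above the separated molecules at ωB97M-V/def2-TZVP//B3LYP-D3(BJ)/def2-SVP in the gas phase.

One choice remains, the standard state. I go back to the harmonic form and change it, and I arrive at a barrier that comes to 34.9 kcal/mol in free energy (harmonic, 1 M) above the separated molecules at ωB97M-V/def2-TZVP//B3LYP-D3(BJ)/def2-SVP in the gas phase.

I treat the low modes once again on that standard state. Now I have a barrier that comes to 35.3 kcal/mol in free energy (low modes after Grimme, 1 M) above the separated molecules at ωB97M-V/def2-TZVP//B3LYP-D3(BJ)/def2-SVP in the gas phase.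

That leaves the third question, the end of the step.

The step shows a reaction energy that comes to 7.9 kcal/mol in electronic energy between the minima at the two ends of the path at B3LYP-D3(BJ)/def2-SVP in the gas phase.

The step has a reaction energy that comes to 1.7 kcal/mol in electronic energy between the minima at the two ends of the path at ωB97M-V/def2-TZVP//B3LYP-D3(BJ)/def2-SVP in the gas phase.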